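How high is the barrier of this step, and does it have just one value?

Let us read the structures as drawn first: `CC[C:6]#[N+:7][O-:2].CCOC(=O)[C:9]#[CH:5]>>CCOC(=O)[c:9]1[c:6](CC)[n:7][o:2][cH:5]1`. C6 carries the ethyl group and sits next to N7, which bears the positive charge. O2, on the other side of N7, bears the negative charge. In the alkyne, C9 carries the ester group and C5 carries a hydrogen. Two bonds form, C6-C9 and O2-C5, and the reacting atoms form a ring of five atoms in the transition state.

The step drawn here, read from left to right, is a 1,3-dipolar cycloaddition of a nitrile oxide to an alkyne.

What would one expect from these structures alone? The forecaster reasoned that this orientation would be the less favoured one for an electron-poor alkyne. It reasoned that C5 would prefer to bond to C6. The forecaster thought that the linear dipole would need little distortion, which is probably mistaken, as a nitrile oxide has to bend considerably in such cycloadditions. It argued that the ester should speed the addition, but that the mismatched orientation should pull the barrier back up. For the energy of the whole step, the forecaster reasoned that two pi bonds would become two sigma bonds. It expected the new aromatic ring to add further stabilisation.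

Now for numbers, and a number needs a convention. Energies are given in electronic energy at ωB97M-V/def2-TZVP//B3LYP-D3(BJ)/def2-SVP in the gas phase and a barrier is counted from the separated molecules, unless something else is named.

The step then comes out with a 10.1 kcal/mol barrier at ωB97M-V/def2-TZVP//B3LYP-D3(BJ)/def2-SVP in the gas phase, in electronic energy, above the separated molecules. The blind forecast of 14.0 kcal/mol for the barrier in electronic energy above the separated molecules at ωB97M-V/def2-TZVP//B3LYP-D3(BJ)/def2-SVP in the gas phase proved 3.9 kcal/mol too high.

What do other levels give for the same saddle point? With the saddle point and the minima on both sides kept as optimised at B3LYP-D3(BJ)/def2-SVP, the barrier in electronic energy above the separated molecules in the gas phase comes to 6.4 kcal/mol at B3LYP-D3(BJ)/def2-SVP, 9.1 kcal/mol at B3LYP-D3(BJ)/def2-TZVP, 6.4 kcal/mol at PBE0-D3(BJ)/def2-SVP and 10.1 kcal/mol at ωB97M-V/def2-TZVP. Two of these can be set against the level of the geometry itself. Going from B3LYP-D3(BJ)/def2-SVP to B3LYP-D3(BJ)/def2-TZVP//B3LYP-D3(BJ)/def2-SVP, in electronic energy in the gas phase, raises the barrier, counted from the separated molecules, by 2.7 kcal/mol. Going from B3LYP-D3(BJ)/def2-SVP to PBE0-D3(BJ)/def2-SVP//B3LYP-D3(BJ)/def2-SVP, in electronic energy in the gas phase, moves the barrier, counted from the separated molecules, by 0.0 kcal/mol: the two values count as about the same.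

Where does the step lead? It closes the ring of `CCOC(=O)[c:9]1[cH:5][o:2][n:7][c:6]1CC`, with the ester group on C9 and the ethyl group on C6. The path has a -79.4 kcal/mol reaction energy at B3LYP-D3(BJ)/def2-SVP in the gas phase, in electronic energy, between the minima at the two ends of the path. It also has a -83.8 kcal/mol reaction energy at ωB97M-V/def2-TZVP//B3LYP-D3(BJ)/def2-SVP in the gas phase, in electronic energy, between the minima at the two ends of the path. The step shows a -91.3 kcal/mol reaction energy at ωB97M-V/def2-TZVP//B3LYP-D3(BJ)/def2-SVP in the gas phase, in electronic energy, between the separate, relaxed molecules of the two sides. The blind forecast of -72.0 kcal/mol for the reaction energy in electronic energy between the separate, relaxed molecules of the two sides at ωB97M-V/def2-TZVP//B3LYP-D3(BJ)/def2-SVP in the gas phase proved 19.3 kcal/mol too high.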